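Which bonds have to be made and broken here? Read them off the reaction as drawn: `COC(OC)[CH2:8][OH:7].C/[CH:5]=[N:6]/C>>COC(OC)[CH:8]=[O:7].C[CH2:5][NH:6]C`. As drawn, from left to right, this step is an uncatalysed transfer of two hydrogens from an alcohol to an imine. The bonds H8-C5 and H7-N6 form, and the bonds H8-C8 and O7-H7 break. C8-O7 rises to a double bond, and C5-N6 drops to a single bond.

What is the alcohol? It is `COC([CH2:8][OH:7])OC`, and you can read it along its two-carbon chain. C8 carries O7, with H7 on that oxygen, and it carries two hydrogens, one of them named H8. Its other neighbour is a carbon bearing two methoxy groups and one hydrogen, and that carbon has no bond on the list of changes.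

And the imine? It is `C/[CH:5]=[N:6]/C`. C5 carries a methyl group and one hydrogen, N6 carries a methyl group, and a double bond joins the two atoms. Both molecules are neutral as drawn, and neither holds a ring.

Which hydrogen goes where? H8 passes from C8 to C5, and H7 passes from O7 to N6.

What stands on the right of the arrow? The alcohol has become the aldehyde `COC([CH:8]=[O:7])OC`, whose new feature is the carbonyl group of C8 and O7, with one hydrogen left on C8. The imine has become the amine `C[CH2:5][NH:6]C`, in which C5 now bears the former H8 and N6 now bears the former H7.

Gas phase, electronic energies, barriers from the separated molecules; the geometries come from B3LYP-D3(BJ)/def2-SVP. This step's barrier is 18.9 kcal/mol at B3LYP-D3(BJ)/def2-SVP and 29.5 kcal/mol at ωB97M-V/def2-TZVP: it moves by +10.6 kcal/mol. In its class, 50 steps computed alike, the same change comes to +10.6 kcal/mol in the median and to between +10.3 kcal/mol and +12.3 kcal/mol in eight of ten: this step lies inside that span. In eight of ten or more of these steps the class's median, added to the barrier at B3LYP-D3(BJ)/def2-SVP, gave the barrier at ωB97M-V/def2-TZVP to within 1.7 kcal/mol: on a next step of the class computed alike allow for that much. On this step itself 18.9 kcal/mol with the median added gives 29.5 kcal/mol, 0.0 kcal/mol from the 29.5 kcal/mol at ωB97M-V/def2-TZVP: within that allowance; taken as it is, the barrier at B3LYP-D3(BJ)/def2-SVP misses that at ωB97M-V/def2-TZVP by 10.6 kcal/mol; this step is itself among the 50 steps counted.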